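`O=[C:1]1[CH2:3][CH:7]=[CH:2][C@H:5](C2CCCC2)[O:6]1>>O=[C:1]=[O:6].C1CCC(/[CH:5]=[CH:2]\[CH:7]=[CH2:3])C1`

`O=[C:1]1[CH2:3][CH:7]=[CH:2][C@H:5](c2ccco2)[O:6]1>>O=[C:1]=[O:6].c1coc(/[CH:5]=[CH:2]\[CH:7]=[CH2:3])c1`

Taken from left to right as drawn, the one reaction is a retro-hetero-Diels-Alder loss of carbon dioxide from a 3,6-dihydro-2-pyranone to a diene and so is the other.

The single change between the two structures is the group on C5: a cyclopentyl ring in the cyclopentyl member and a 2-furyl ring in the 2-furyl member. The left-hand side of each reaction holds one molecule, and that molecule contains a six-membered ring. The atoms of this ring are C1, C3, C7, C2, C5 and O6, and C1 also carries a carbonyl oxygen outside the ring. The right-hand side holds two molecules: carbon dioxide, which contains C1 and O6, and an open-chain diene, which runs from C3 through C7 and C2 to C5. In both members, C3-C1 breaks and C5-O6 breaks. C3-C7 rises to a double bond, C2-C5 rises to a double bond, and O6-C1 rises to a double bond. C7-C2 drops to a single bond. The changed group sits directly on C5, an atom whose bonds change. On the left-hand side, C5 is the ring carbon bonded to O6; on the right-hand side, it is the end of the diene opposite C3.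

Which member has the lower, that is the more negative, reaction energy is said only for differences above 1.0 kcal/mol; neither the level nor the medium changes: each number is a reaction energy at B3LYP-D3(BJ)/def2-SVP in the gas phase; neither kind of energy has structures of its own: structures and harmonic frequencies are those of B3LYP-D3(BJ)/def2-SVP; right-hand side less left-hand side, taken between the separate, relaxed molecules of the two sides: that is either member's reaction energy; the conditions behind a free energy are an ideal gas at 1 atm for each molecule, and 298.15 K; both reactions split one molecule into two; the entropy gained with the new free motion enters only the free energy, with a minus sign. The cyclopentyl member's reaction energy in electronic energy amounts to 4.9 kcal/mol, the 2-furyl member's to -5.0 kcal/mol: a difference of 9.9 kcal/mol, and the 2-furyl member lies lower. The cyclopentyl member has a reaction energy of -11.3 kcal/mol in free energy, the 2-furyl member one of -19.2 kcal/mol: a difference of 7.9 kcal/mol, and the 2-furyl member lies lower. The difference, the 2-furyl member's reaction energy less the cyclopentyl member's, is itself a reaction energy: that of a formal exchange, the 2-furyl member's reaction run forwards and the cyclopentyl member's run backwards. As the kind of energy changes, the cyclopentyl member's reaction energy shifts by -16.2 kcal/mol, the 2-furyl member's by -14.2 kcal/mol; the difference was -9.9 kcal/mol and becomes -7.9 kcal/mol: a change of 2.0 kcal/mol. For this class the count runs over 300 pairs, which draw on 247 reactions: one reaction energy shifts by 14.4 kcal/mol and a pair's difference by 0.5 kcal/mol (median sizes); in eight pairs out of ten the difference changes by 1.2 kcal/mol at most; a lower member is named in electronic energy in 215 pairs; in free energy that member stays lower in 176, gives way in 1, and the call is too close in 38; this pair is part of that count. If the pair is a new one of this class, take the difference in free energy to be its value in electronic energy: within 1.2 kcal/mol of that value eight times out of ten; the ranking is kept in 176 of 215 ranked pairs; for a single reaction energy the median shift is 14.4 kcal/mol, two times the difference's 0.5 kcal/mol or more; agreement between the two settings is counted; the accuracy of the harmonic treatment is a separate matter. Carried over unchanged, this pair's difference would be off by 2.0 kcal/mol, outside the 1.2 kcal/mol allowed; in electronic energy as in free energy, the lower reaction energy belongs to the 2-furyl member.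

How often such an estimate holds was counted on some computed cases of the class; for further cases it may hold less often.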